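The bonds to be made and broken lie in `COC[C:7](c1ccco1)=[O+:9][BH-:4](C)C>>COC[C@@H:7](c1ccco1)[O:9][B:4](C)C`: H4-C7 forms and B4-H4 breaks, as the hydrogen H4 passes from boron to carbon. The reactant is the Lewis adduct of a ketone and dimethylborane, drawn with a positive formal charge on O9 and a negative formal charge on B4. O9 is the carbonyl oxygen of the ketone and stands between C7 and B4, and H4 travels between these two neighbours of the oxygen. C7 is the carbonyl carbon. Besides O9 it carries a methoxymethyl group and a furan ring. The furan is bound through the ring carbon next to its ring oxygen, and one methylene carbon separates C7 from the methoxy oxygen. B4 carries two methyl groups besides O9 and H4. As H4 arrives on C7, C7-O9 drops to a single bond. In the product the formal charges are gone: B4 bears O9 and no hydrogen, and C7 bears the former H4 and is drawn as a stereocentre with a defined configuration.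

31 reactions that we have computed ourselves make up a card (a summary in numbers, counted over reactions of one class) of this reaction's class: each is, as drawn, a hydride shift from boron to carbon in the Lewis adduct of a borane and a carbonyl compound; they all start from the adduct of an aldehyde whose formyl group stands on an aromatic ring, a propanal or 2-methylpropanal with an aromatic ring at position 2, or a ketone with an aromatic ring and a saturated carbon on its carbonyl carbon, and borane or dimethylborane, and have their barrier counted from that adduct, not from the free reactants; they have 13 to 18 non-hydrogen atoms in all. Energies are electronic energies at ωB97M-V/def2-TZVP//B3LYP-D3(BJ)/def2-SVP in the gas phase; a barrier counts from the minimum at the reactant end of the path. With 13.2 kcal/mol as their median, eight of ten of the card's barriers fall between 10.1 kcal/mol and 13.5 kcal/mol. The card's test on itself: each member is left out in turn and given the median of the others; the mean absolute error is 1.3 kcal/mol, and 71% of the estimates lie within two kcal/mol. For this reaction the estimate, the median of the other members, is 13.2 kcal/mol. Calculated, this reaction's barrier is 9.8 kcal/mol. Of the card's barriers eight in ten fill a range, and this one lies under its lower end. The estimate missed by 3.4 kcal/mol, too high; that is larger than the card's mean error of 1.3 kcal/mol. At the saddle point, the card has H4-C7 between 1.93 Å and 2.16 Å in eight of ten reactions and estimates 2.07 Å; calculated: 1.94 Å; the card has B4-H4 between 1.24 Å and 1.26 Å in eight of ten reactions and estimates 1.24 Å; calculated: 1.27 Å.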